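In the reaction `Fc1ccc([C:9]#[N+:4][O-:7])cc1.O=C[C:6](Cl)=[CH2:1]>>O=C[C@:6]1(Cl)[O:7][N:4]=[C:9](c2ccc(F)cc2)[CH2:1]1`, two bonds have to be made, C9-C1 and O7-C6, and no bond has to be broken outright. C1-C6, the double bond of the alkene, drops to a single bond. C9-N4, drawn as a triple bond in the reactant, drops to a double bond. O7-N4 is drawn as a single bond on both sides; on the reactant side it carries formal charges, a positive one on N4 and a negative one on O7, and the product carries neither.

One reactant is a nitrile oxide, with the chain of C9, N4 and O7, and with C9 bonded to a phenyl ring that has fluorine para to C9. The other is an aldehyde: C6 carries a chlorine and the formyl group, and C1 is the methylene end of the alkene. C9 joins C1 and O7 joins C6, so the oxygen end of the chain lands on the carbon that bears the chlorine, and the carbon end lands on the methylene. Read around the drawn product, the ring runs C6, O7, N4, C9, C1 and back to C6, a ring of five atoms. Its one double bond is C9-N4, and C9 keeps the fluorinated phenyl ring. C6 is a ring carbon with four different substituents, O7, C1, the chlorine and the formyl group, and the product is drawn with one configuration there.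

All of these bond changes belong to the same step. At the saddle point the reacting atoms form a ring of five atoms, and the carbonyl of the formyl group is s-cis to the reacting C1-C6 double bond. How high is that saddle point?

No structure was relaxed in a solvent: each number there rests on single points at the gas-phase geometries and is set against the gas phase; energies are electronic, at B3LYP-D3(BJ)/def2-SVP, the barrier counted from the complex of the two partners; 0.5 kcal/mol or less counts as about the same. The calculation finds for this step a barrier of 11.3 kcal/mol in the gas phase. The conductor-like model raises the barrier by 0.2 kcal/mol in acetonitrile and raises it by 0.1 kcal/mol in toluene: both count as about the same as in the gas phase. SMD raises the barrier by 0.1 kcal/mol in acetonitrile and raises it by 0.3 kcal/mol in toluene: both count as about the same as in the gas phase. The formyl group stands outside the ring in the drawn product. For each solvent the two continuum models, the conductor-like one and SMD, give barriers within 0.5 kcal/mol of each other. The fluorine stays on its phenyl ring and the chlorine on C6 from reactants to product. Charges are IAO charges. The labelled atoms are C9, N4 and O7 of the nitrile oxide and C1 and C6 of the alkene; at them C9-C1 and O7-C6 form, C1-C6 drops to a single bond and C9-N4 drops to a double bond. Signs aside, the labelled atoms bear 0.11 e less charge at the transition state than at the reactant end of the path. Take 100 steps computed alike whose labelled atoms bear over 0.10 e less charge, signs aside, at the transition state: acetonitrile in the conductor-like model lowers the barrier in 31 of them, leaves it about the same in 37 and raises it in 32; this step is among the 37 with about the same barrier; in SMD acetonitrile leaves this step's barrier about the same.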